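`Cc1cc(F)c[n:8][c:3]1[N:9]=[N+:4]=[N-:5]`

The case is a small one, and its structures say much of what can be said in advance. The substrate is a pyridine ring with an azide group on C3, the carbon beside the ring nitrogen N8. A methyl group stands on the other ring carbon beside C3, and a fluorine stands on the ring carbon opposite C3. The step is drawn as `Cc1cc(F)c[n:8][c:3]1[N:9]=[N+:4]=[N-:5]>>Cc1cc(F)c[n:8]2[c:3]1[n:9][n:4][n:5]2`. The step drawn here, read from left to right, is an azide-tetrazole ring closure. The azide end N5 and the ring nitrogen N8 are the atoms to watch: N8-N5 forms, and a five-membered ring closes through N8, C3, N9, N4 and N5, fused to the six-membered ring. Nothing leaves the molecule, so the two sides are isomers.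

The saddle point between them and the minima on both sides were optimised at B3LYP-D3(BJ)/def2-SVP, and every other level here is a single point on those geometries. Two questions are open. How high is the barrier at each level, and how far do the numbers differ from level to level? On which side of the azide does the fused product lie at each level?

What follows is electronic energy at B3LYP-D3(BJ)/def2-SVP in the gas phase, with each barrier counted from the reactant at its lowest located minimum, wherever nothing else is named. The levels are taken in one order throughout, with the two that share a functional name standing together. The first single point gives an 18.1 kcal/mol barrier at B3LYP-D3(BJ)/6-31G(d)//B3LYP-D3(BJ)/def2-SVP in the gas phase, in electronic energy, above the reactant at its lowest located minimum. The level of the geometries themselves gives a 20.9 kcal/mol barrier at B3LYP-D3(BJ)/def2-SVP in the gas phase, in electronic energy, above the reactant at its lowest located minimum. The remaining single point, with another functional and another basis set, gives a 21.2 kcal/mol barrier at ωB97X-D/6-311+G(d,p)//B3LYP-D3(BJ)/def2-SVP in the gas phase, in electronic energy, above the reactant at its lowest located minimum.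

The second question concerns the two minima alone. For the closure of the ring, the calculation arrives at a -1.6 kcal/mol reaction energy at B3LYP-D3(BJ)/6-31G(d)//B3LYP-D3(BJ)/def2-SVP in the gas phase, in electronic energy, between the reactant and the product, each at its lowest located minimum. On the same pair of structures, the level of the geometries has a 1.9 kcal/mol reaction energy at B3LYP-D3(BJ)/def2-SVP in the gas phase, in electronic energy, between the reactant and the product, each at its lowest located minimum. The third level yields a -2.9 kcal/mol reaction energy at ωB97X-D/6-311+G(d,p)//B3LYP-D3(BJ)/def2-SVP in the gas phase, in electronic energy, between the reactant and the product, each at its lowest located minimum.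

What remains is the size of each shift in the barrier of this one saddle point, level by level. With B3LYP-D3(BJ)/def2-SVP as the reference, B3LYP-D3(BJ)/6-31G(d)//B3LYP-D3(BJ)/def2-SVP gives a barrier, counted from the reactant at its lowest located minimum, that is 2.8 kcal/mol lower, in electronic energy in the gas phase. For the third level, with B3LYP-D3(BJ)/def2-SVP as the reference, ωB97X-D/6-311+G(d,p)//B3LYP-D3(BJ)/def2-SVP moves the barrier, counted from the reactant at its lowest located minimum, by no more than 0.3 kcal/mol, in electronic energy in the gas phase: the two values count as about the same.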